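Which bonds does the step `CC[C:5]#[N+:4][N-:3]C.FC(F)[C:2]#[CH:9]>>CC[c:5]1[n:4][n:3](C)[c:2](C(F)F)[cH:9]1` make and change, and what is its barrier? As drawn, from left to right, this step is a 1,3-dipolar cycloaddition of a nitrile imine to an alkyne. The bonds C5-C9 and N3-C2 have to be made, and the drawing shows no bond that breaks outright; C5-N4 and C9-C2, each drawn triple in its reactant, become ring bonds in the product. In the nitrile imine `CC[C:5]#[N+:4][N-:3]C`, C5 carries the ethyl group and is triply bonded to N4, which has the formal positive charge. N3, the neighbour of N4, has the formal negative charge and carries the methyl group. The alkyne `[CH:9]#[C:2]C(F)F` is terminal: C9 bears one hydrogen and C2 bears the difluoromethyl group. C5 and N3, the two ends of the three-atom unit, each gain a partner from the alkyne: C5 bonds to C9, and N3 bonds to C2. The product `CC[c:5]1[cH:9][c:2](C(F)F)[n:3](C)[n:4]1` is a pyrazole, with the five-membered ring C5, N4, N3, C2, C9 and no formal charges. In it the difluoromethyl group stands on the ring carbon next to the methyl-bearing nitrogen, and the ring hydrogen stands between the two substituted carbons. On geometries from B3LYP-D3(BJ)/def2-SVP throughout: electronic energies in the gas phase, with barriers from the complex of the two partners. 6.0 kcal/mol at B3LYP-D3(BJ)/def2-SVP, 6.9 kcal/mol at B3LYP-D3(BJ)/def2-TZVP: this step's barrier moves by +0.9 kcal/mol between the two. Computed alike, 121 steps of its class show a median move of +0.8 kcal/mol; the middle eight tenths reach from 0.0 kcal/mol to +1.2 kcal/mol: this step lies inside that span. For a next step computed alike expect the barrier at B3LYP-D3(BJ)/def2-TZVP within 0.8 kcal/mol of its barrier at B3LYP-D3(BJ)/def2-SVP plus the class's median: for eight of ten or more of the counted steps the allowance was enough. Taken as it is, this step's barrier at B3LYP-D3(BJ)/def2-SVP misses the one at B3LYP-D3(BJ)/def2-TZVP by 0.9 kcal/mol; with the median added it reads 6.8 kcal/mol and misses by 0.1 kcal/mol: within the allowance. The 121 steps counted include this step.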